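`F/[CH:2]=[CH:3]/[CH:4]=[CH2:9].Fc1cc(F)cc(C[CH:8]=[O:7])c1`

Notes on this step, for later. C2 carries a fluorine and stands at one end of the diene, with C3 and C4 in the middle and a bare methylene, C9, at the other end. C8 is the aldehyde carbon: O7 is double-bonded to it, and one methylene links it to a difluorophenyl ring. The step as drawn: `F/[CH:2]=[CH:3]/[CH:4]=[CH2:9].Fc1cc(F)cc(C[CH:8]=[O:7])c1>>Fc1cc(F)cc(C[C@H:8]2[C@@H:2](F)[CH:3]=[CH:4][CH2:9][O:7]2)c1`.

The step drawn here, read from left to right, is a hetero-Diels-Alder reaction of a diene with a heterodienophile.

C2-C8 and C9-O7 are the new bonds. C3-C4 rises to a double bond, while C2-C3, C4-C9 and C8-O7 each drop to a single bond. The product ring has six members, one of them oxygen. The transition state is endo, with the reacting atoms in a ring of six.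

The forecaster reasoned that a carbonyl group should be a harder partner than a carbon-carbon double bond, because its pi bond was strong and poorly matched in orbital energy to a plain diene. It thought the fluorine on C2 was a weak net modifier. It reasoned that the aldehyde had no strongly activating group, since its aryl ring stood one carbon removed. For the reaction energy the forecaster reasoned that two pi bonds were traded for two sigma bonds and a new ring. It expected less driving force than in an all-carbon cycloaddition, because the carbonyl pi bond would be costly to give up and the diene would lose conjugation.

Here the level is ωB97M-V/def2-TZVP//B3LYP-D3(BJ)/def2-SVP in the gas phase, energies are told in electronic energy and a barrier is measured from the separated molecules, save where something else is named.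

The calculation puts the saddle point at a barrier of 23.8 kcal/mol at ωB97M-V/def2-TZVP//B3LYP-D3(BJ)/def2-SVP in the gas phase, in electronic energy, above the separated molecules. The blind forecast of 27.0 kcal/mol for the barrier in electronic energy above the separated molecules at ωB97M-V/def2-TZVP//B3LYP-D3(BJ)/def2-SVP in the gas phase came out 3.2 kcal/mol too high.

Now the kinds of energy, one at a time. With zero-point energy in, the saddle point stands at a barrier of 26.1 kcal/mol at ωB97M-V/def2-TZVP//B3LYP-D3(BJ)/def2-SVP in the gas phase, in electronic energy with zero-point energy, above the separated molecules. Enthalpy brings a barrier of 25.0 kcal/mol at ωB97M-V/def2-TZVP//B3LYP-D3(BJ)/def2-SVP in the gas phase, in enthalpy, above the separated molecules.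

The free energy of activation is the gap in free energy between the saddle point and its starting molecules, the quantity a rate depends on.

The harmonic treatment gives a barrier of 40.1 kcal/mol at ωB97M-V/def2-TZVP//B3LYP-D3(BJ)/def2-SVP in the gas phase, in free energy (harmonic, 1 atm), above the separated molecules. Handling the low modes separately brings a barrier of 40.8 kcal/mol at ωB97M-V/def2-TZVP//B3LYP-D3(BJ)/def2-SVP in the gas phase, in free energy (low modes after Grimme, 1 atm), above the separated molecules. Moving to the other standard state, the harmonic figure becomes a barrier of 38.2 kcal/mol at ωB97M-V/def2-TZVP//B3LYP-D3(BJ)/def2-SVP in the gas phase, in free energy (harmonic, 1 M), above the separated molecules. The low-mode figure becomes a barrier of 38.9 kcal/mol at ωB97M-V/def2-TZVP//B3LYP-D3(BJ)/def2-SVP in the gas phase, in free energy (low modes after Grimme, 1 M), above the separated molecules.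

Next, the same geometries at other levels. On the geometries optimised at B3LYP-D3(BJ)/def2-SVP, the saddle point's and those of the minima on both sides, the barrier in electronic energy above the separated molecules in the gas phase comes to 16.9 kcal/mol at B3LYP-D3(BJ)/def2-SVP, 27.0 kcal/mol at B3LYP/6-31G(d), 19.5 kcal/mol at M06-2X/6-31G(d), 20.6 kcal/mol at ωB97X-D/def2-SVP and 23.8 kcal/mol at ωB97M-V/def2-TZVP.

Each one against the geometry's own level, starting with the smallest basis: with B3LYP-D3(BJ)/def2-SVP as the reference, B3LYP/6-31G(d)//B3LYP-D3(BJ)/def2-SVP gives a barrier, counted from the separated molecules, that is 10.1 kcal/mol higher, in electronic energy in the gas phase (this shift includes the effect of dropping the dispersion correction). For the second functional on that basis, with B3LYP-D3(BJ)/def2-SVP as the reference, M06-2X/6-31G(d)//B3LYP-D3(BJ)/def2-SVP gives a barrier, counted from the separated molecules, that is 2.6 kcal/mol higher, in electronic energy in the gas phase. The range-separated case is the last of the three: with B3LYP-D3(BJ)/def2-SVP as the reference, ωB97X-D/def2-SVP//B3LYP-D3(BJ)/def2-SVP gives a barrier, counted from the separated molecules, that is 3.7 kcal/mol higher, in electronic energy in the gas phase.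

Now where the step leads. The geometry's own level has a -19.5 kcal/mol reaction energy at B3LYP-D3(BJ)/def2-SVP in the gas phase, in electronic energy, between the minima at the two ends of the path. The path has a -21.2 kcal/mol reaction energy at ωB97M-V/def2-TZVP//B3LYP-D3(BJ)/def2-SVP in the gas phase, in electronic energy, between the minima at the two ends of the path. The two sides have a -27.5 kcal/mol reaction energy at ωB97M-V/def2-TZVP//B3LYP-D3(BJ)/def2-SVP in the gas phase, in electronic energy, between the separate, relaxed molecules of the two sides. The blind forecast of -22.0 kcal/mol for the reaction energy in electronic energy between the separate, relaxed molecules of the two sides at ωB97M-V/def2-TZVP//B3LYP-D3(BJ)/def2-SVP in the gas phase came out 5.5 kcal/mol too high.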